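How high is the barrier of this shift, and how can one saddle point carry several numbers?

Begin with the drawing, before any energy: `C[C@@:4]1([CH:1]=O)[CH:8]=[CH:6][CH:9]=[C:5]1c1ccoc1>>C[C:4]1=[CH:8][CH:6]=[CH:9][C@:5]1(c1ccoc1)[CH:1]=O`. The five-membered ring holds C4, C8, C6, C9 and C5. C4 carries a methyl group and the formyl group, whose carbon is C1. Its ring neighbour C5 carries a furan ring. In the reactant, the ring double bonds are C5-C9 and C6-C8.

The step drawn here, read from left to right, is a [1,5]-sigmatropic shift of an acyl group around a cyclopentadiene ring.

Now read the changes off the two sides. C1-C5 forms and C1-C4 breaks. C4-C8 rises to a double bond and C9-C6 rises to a double bond, while C5-C9 drops to a single bond and C6-C8 drops to a single bond. The methyl group stays on C4, and in the product C5 carries both the furan ring and the formyl group.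

That leaves three questions open. How high does the saddle point lie? From which starting point is that height counted? And how far does the number move when the level of theory changes and the geometries stay fixed?

We need a convention before we quote any energy. The level is ωB97M-V/def2-TZVP//B3LYP-D3(BJ)/def2-SVP in the gas phase and the energies are given in electronic energy, unless something else is named; a barrier is counted from the reactant at its lowest located minimum. On that count, the shift has a 16.8 kcal/mol barrier in electronic energy above the reactant at its lowest located minimum at ωB97M-V/def2-TZVP//B3LYP-D3(BJ)/def2-SVP in the gas phase.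

Now the starting point. Only one molecule takes part, so the count begins at that molecule. The minimum at the reactant end of the path is a starting point of its own. Counted from there, the shift has a 16.8 kcal/mol barrier in electronic energy above the minimum at the reactant end of the path at ωB97M-V/def2-TZVP//B3LYP-D3(BJ)/def2-SVP in the gas phase.

Next, keep the structures and change only the level. With the saddle point and the minima on both sides kept as optimised at B3LYP-D3(BJ)/def2-SVP, the barrier in electronic energy above the reactant at its lowest located minimum in the gas phase comes to 17.1 kcal/mol at B3LYP-D3(BJ)/def2-SVP, 17.1 kcal/mol at B3LYP/6-31G(d), 15.9 kcal/mol at M06-2X/6-311+G(d,p), 14.4 kcal/mol at PBE0-D3(BJ)/def2-TZVP and 16.8 kcal/mol at ωB97M-V/def2-TZVP.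

Each of these can also be set against the level at which the geometries were optimised. Taking them in turn, going from B3LYP-D3(BJ)/def2-SVP to B3LYP/6-31G(d)//B3LYP-D3(BJ)/def2-SVP, in electronic energy in the gas phase, moves the barrier, counted from the reactant at its lowest located minimum, by 0.0 kcal/mol, which counts as about the same. Then, going from B3LYP-D3(BJ)/def2-SVP to M06-2X/6-311+G(d,p)//B3LYP-D3(BJ)/def2-SVP, in electronic energy in the gas phase, lowers the barrier, counted from the reactant at its lowest located minimum, by 1.2 kcal/mol. Finally, going from B3LYP-D3(BJ)/def2-SVP to PBE0-D3(BJ)/def2-TZVP//B3LYP-D3(BJ)/def2-SVP, in electronic energy in the gas phase, lowers the barrier, counted from the reactant at its lowest located minimum, by 2.7 kcal/mol.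

Where does the step lead? The shift has a reaction energy of 3.1 kcal/mol in electronic energy between the minima at the two ends of the path at ωB97M-V/def2-TZVP//B3LYP-D3(BJ)/def2-SVP in the gas phase. The step carries a reaction energy of 4.5 kcal/mol in electronic energy between the minima at the two ends of the path at B3LYP-D3(BJ)/def2-SVP in the gas phase.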